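`CC[c:1]1o[cH:6][cH:5][cH:4]1.N#C/[CH:8]=[CH:2]/Cl`

Six atoms carry all the change in this step: C1, C4, C5 and C6 of the furan, C2 and C8 of the alkene. At the saddle point these reacting atoms form a ring of six, and the approach is endo.

The starting materials are `CC[c:1]1o[cH:6][cH:5][cH:4]1` and `N#C/[CH:8]=[CH:2]/Cl`. In the furan, C1 bears the ethyl group and C6 a hydrogen, and both are joined to the ring oxygen. In the alkene, C8 bears the cyano group and C2 the chlorine. The product is `CC[C@:1]12O[C@H:6]([CH:5]=[CH:4]1)[C@@H:2](Cl)[C@@H:8]2C#N`. Two bonds form: C1-C8 is a new bond, and C6-C2 is a new bond. C1-C4 drops to a single bond, and C5-C6 drops to a single bond. C4-C5 rises to a double bond. C8-C2 drops to a single bond. The oxygen stays bonded to C1 and C6 and ends up as a bridge across the new carbon ring, with the cyano-bearing carbon next to the ethyl-bearing one.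

The saddle point and the minima on both sides were optimised at B3LYP-D3(BJ)/def2-SVP in the gas phase; every other level is a single point on those geometries. For somebody who wants to quote a barrier for this cycloaddition, the questions are practical ones. How far does the number differ when these structures are taken to another basis set? What does another functional do to it? How high is the barrier at each level?

To fix the convention before any energy appears: barriers are counted from the separated molecules; unless something else is named they are given in electronic energy, in the gas phase, at B3LYP-D3(BJ)/def2-SVP.

The shifts are told ahead of the barriers, one level at a time. Set against B3LYP-D3(BJ)/def2-SVP, B3LYP-D3(BJ)/6-31G(d)//B3LYP-D3(BJ)/def2-SVP lowers the barrier, counted from the separated molecules, by 1.6 kcal/mol, both in electronic energy in the gas phase. Next in line is B3LYP-D3(BJ)/def2-TZVP: set against B3LYP-D3(BJ)/def2-SVP, B3LYP-D3(BJ)/def2-TZVP//B3LYP-D3(BJ)/def2-SVP raises the barrier, counted from the separated molecules, by 3.3 kcal/mol, both in electronic energy in the gas phase. Then comes PBE0-D3(BJ)/def2-TZVP: set against B3LYP-D3(BJ)/def2-SVP, PBE0-D3(BJ)/def2-TZVP//B3LYP-D3(BJ)/def2-SVP moves the barrier, counted from the separated molecules, by 0.9 kcal/mol, which counts as about the same, both in electronic energy in the gas phase.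

Now the barriers themselves. For this one saddle point, the barrier in electronic energy above the separated molecules in the gas phase, always with the saddle point and the minima on both sides as optimised at B3LYP-D3(BJ)/def2-SVP, comes to 15.1 kcal/mol at B3LYP-D3(BJ)/def2-SVP, 13.5 kcal/mol at B3LYP-D3(BJ)/6-31G(d), 18.4 kcal/mol at B3LYP-D3(BJ)/def2-TZVP and 14.2 kcal/mol at PBE0-D3(BJ)/def2-TZVP.

What does the same set of levels say about the energy of the bicyclic product against the two separate starting materials? The geometry's own level yields a reaction energy in electronic energy between the separate, relaxed molecules of the two sides at B3LYP-D3(BJ)/def2-SVP in the gas phase that comes to -10.6 kcal/mol. The second level returns a reaction energy in electronic energy between the separate, relaxed molecules of the two sides at B3LYP-D3(BJ)/6-31G(d)//B3LYP-D3(BJ)/def2-SVP in the gas phase that comes to -13.1 kcal/mol. With the third one finds a reaction energy in electronic energy between the separate, relaxed molecules of the two sides at B3LYP-D3(BJ)/def2-TZVP//B3LYP-D3(BJ)/def2-SVP in the gas phase that comes to -6.3 kcal/mol. The fourth level has a reaction energy in electronic energy between the separate, relaxed molecules of the two sides at PBE0-D3(BJ)/def2-TZVP//B3LYP-D3(BJ)/def2-SVP in the gas phase that comes to -16.0 kcal/mol.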